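On seeing `C[CH:5](C)[C@H:6]1[O:1][C@H]1C`, the forecaster thought of an elimination at a single carbon. The drawn structures fix what must happen. C6 is a carbon of the three-membered epoxide ring, bonded to the ring oxygen O1, to the hydrogen H6 and to the isopropyl carbon C5. In the products `C[C@H]1[C-:6]=[O+:1]1` and `C[CH2:5]C`, C5 has left C6 and carries the former H6. The bond C5-C6 breaks, C6-H6 breaks and C5-H6 forms, and C6 keeps only its two ring bonds.

The forecaster reasoned that one strong bond is lost on balance. It expected the two-bonded ring carbon to be a costly product, and it thought that the lone pair on O1 would soften this only in part. The forecaster pictured the step as the reverse of an insertion into a bond between carbon and hydrogen of the alkane. The barrier should then exceed the energy of reaction by the barrier of that insertion, and that is how the forecaster arrived at its guessed barrier. For a climb of this kind the forecaster expected a transition state that looks like the products. The bond between C5 and C6 should be stretched toward cleavage. The new bond from C5 to H6 was expected to be close to complete, with H6 bridging the two carbons. The forecaster argued that the secondary carbon would accept the hydrogen readily, and that this would keep the new bond short.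

Geometry comes next, beginning with the carbon-carbon bond. The optimised path starts with C5-C6 measuring 1.51 Å at the reactant end of the path, and the saddle point has C5-C6 measuring 2.30 Å at the transition state. The forecast of 2.25 Å for C5-C6 is 0.05 Å shorter than the calculated value and counts as a hit. The hydrogen is the next question. At the saddle point the calculation finds C5-H6 measuring 1.60 Å, beside C6-H6 measuring 1.12 Å. For the new bond, the forecast of 1.25 Å for C5-H6 is 0.35 Å shorter than the calculated value. The motion across the saddle point belongs to a single imaginary frequency of 1070i cm-1, and in it C5-H6 makes up 92% of the stretching of the three forming and breaking bonds in the imaginary mode.

How far have the bonds come in electronic terms? Here bond orders are Wiberg bond orders in the IAO basis and charges are IAO charges, at B3LYP-D3(BJ)/def2-SVP. In that measure C5-C6 stands at 37% of its change in bond order at the transition state, while C5-H6 stands at 15% of its change in bond order. For the bond that gives up the hydrogen, C6-H6 stands at 16% of its change in bond order. Over all of them, the three forming and breaking bonds have made 23% of their change in bond order on average. On the position of the saddle point along the path, the blind forecast that the transition state would be late does not hold: this is an early transition state.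

The height remains. As a convention, energies are given in electronic energy at ωB97M-V/def2-TZVP//B3LYP-D3(BJ)/def2-SVP in the gas phase, unless something else is named, and a barrier is counted from the minimum at the reactant end of the path. The computed path ends with a reaction energy in electronic energy between the minima at the two ends of the path at ωB97M-V/def2-TZVP//B3LYP-D3(BJ)/def2-SVP in the gas phase that comes to 59.1 kcal/mol. The climb to the saddle point is a barrier in electronic energy above the minimum at the reactant end of the path at ωB97M-V/def2-TZVP//B3LYP-D3(BJ)/def2-SVP in the gas phase that comes to 95.9 kcal/mol. The blind forecast of 92.0 kcal/mol for the barrier in electronic energy above the minimum at the reactant end of the path at ωB97M-V/def2-TZVP//B3LYP-D3(BJ)/def2-SVP in the gas phase lies 3.9 kcal/mol under the calculated value.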